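The question is which way round `C#[N+][N-]c1ccccc1` adds across `C=CCOC`, and what barrier each orientation has.

Drawn with labels, the two molecules are `c1ccc([N-:5][N+:9]#[CH:4])cc1` and `COC[CH:3]=[CH2:8]`. In the phenyl compound a chain of three atoms reacts at its ends: C4 carries only a hydrogen, N9 in the middle carries the formal positive charge, and N5 carries the formal negative charge and the phenyl group. In the alkene the double bond joins C3 and C8. C3 carries a hydrogen and the methoxymethyl group, whose ether oxygen lies one carbon from C3, and C8 is a bare methylene end. The chain has two unlike ends and so has the double bond, and two orientations are open.

Each orientation makes two new bonds and closes a ring of five atoms: C3, C4, N9, N5 and C8. The substituted carbon at carbon path is `c1ccc([N-:5][N+:9]#[CH:4])cc1.COC[CH:3]=[CH2:8]>>COC[C@H:3]1[CH:4]=[N:9][N:5](c2ccccc2)[CH2:8]1`: C4-C3 forms, N5-C8 forms, and the product is `COC[C@H]1C=NN(c2ccccc2)C1`. The substituted carbon at nitrogen path is `c1ccc([N-:5][N+:9]#[CH:4])cc1.COC[CH:3]=[CH2:8]>>COC[C@H:3]1[N:5](c2ccccc2)[N:9]=[CH:4][CH2:8]1`: C4-C8 forms, N5-C3 forms, and the product is `COC[C@@H:3]1[CH2:8][CH:4]=[N:9][N:5]1c1ccccc1`. On both paths C3-C8 drops to a single bond and C4-N9 drops from a triple to a double bond. The same five atoms stand in both rings and only their sequence differs.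

The forecaster reasoned that C4 would be the more strongly interacting end of the chain. It reasoned that the alkene would react through its less substituted carbon C8. The forecaster thought that the branched carbon C3 would be better placed at N5 than at C4. It thought that the phenyl group on N5 would offset this preference in part. The forecaster expected that the substituted carbon at nitrogen path would have the lower barrier.

Here the level is ωB97M-V/def2-TZVP//B3LYP-D3(BJ)/def2-SVP in the gas phase, energies are told in electronic energy and a barrier is measured from the separated molecules, save where something else is named. The blind forecast that the substituted carbon at nitrogen path would have the lower barrier does not hold: the barrier in electronic energy above the separated molecules at ωB97M-V/def2-TZVP//B3LYP-D3(BJ)/def2-SVP in the gas phase on the substituted carbon at nitrogen path, 6.0 kcal/mol, and that on the substituted carbon at carbon path, 5.8 kcal/mol, are about the same.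

Next come the two transition states. At each one the reacting atoms form a ring of five atoms. The path that puts C3 on C4 shows C4-C3 at 2.31 Å and N5-C8 at 2.48 Å at the transition state of the substituted carbon at carbon path. The path that puts C3 on N5 shows C4-C8 at 2.31 Å and N5-C3 at 2.48 Å at the transition state of the substituted carbon at nitrogen path.

Setting the two barriers beside each other, the barrier in electronic energy above the separated molecules at ωB97M-V/def2-TZVP//B3LYP-D3(BJ)/def2-SVP in the gas phase of the substituted carbon at carbon path and that of the substituted carbon at nitrogen path lie 0.2 kcal/mol apart, which counts as about the same. The substituted carbon at carbon path and the substituted carbon at nitrogen path lie too close to name a winner.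

How do the two transition states compare in the bonds they are making? Bond orders are Wiberg bond orders in the IAO basis, at B3LYP-D3(BJ)/def2-SVP. The calculation finds a synchronicity of 0.88 at the transition state of the substituted carbon at carbon path, beside a synchronicity of 0.83 at the transition state of the substituted carbon at nitrogen path. Turning from balance to progress, the mean share of their change in bond order that the two forming bonds have made at the transition state of the substituted carbon at nitrogen path, 22%, and that at the transition state of the substituted carbon at carbon path, 22%, are about the same. As for the place on the path, the transition state is early in both paths.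

The two ring products come next. The reaction energy in electronic energy between the separate, relaxed molecules of the two sides at ωB97M-V/def2-TZVP//B3LYP-D3(BJ)/def2-SVP in the gas phase on the substituted carbon at nitrogen path, -70.5 kcal/mol, is lower than that on the substituted carbon at carbon path, -69.2 kcal/mol.

For the level of the geometries, the barrier in electronic energy above the separated molecules at B3LYP-D3(BJ)/def2-SVP in the gas phase on the substituted carbon at nitrogen path, 2.4 kcal/mol, and that on the substituted carbon at carbon path, 2.6 kcal/mol, are about the same.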